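Question: in the step below, what is each molecule, which bonds are new and which are gone, and what does the calculation say of this step and of a further one of its class?

Read from the drawing, `[CH2:5]=[N+:9]=[N-:8].C/[CH:6]=[N:4]/c1ccc([N+](=O)[O-])cc1>>C[C@H:6]1[CH2:5][N:9]=[N:8][N:4]1c1ccc([N+](=O)[O-])cc1` places a methyl group and one hydrogen on C6, a para-nitrophenyl group on N4, and two hydrogens on C5.

The step drawn here, read from left to right, is a 1,3-dipolar cycloaddition of a diazo compound to an imine.

The left side holds two molecules. One is diazomethane, a chain of three atoms: C5 is the carbon end, N9 the central nitrogen with a formal positive charge, and N8 the terminal nitrogen with a formal negative charge. The other is the imine, whose carbon C6 is joined to N4 by a double bond. The right side holds one molecule, a five-membered ring whose atoms are C6, C5, N9, N8 and N4 in that sequence, with three nitrogens in a row. Two bonds form: C5-C6 joins the carbon end of the diazo unit to the imine carbon, and N8-N4 joins the terminal nitrogen to the imine nitrogen. No bond breaks outright. C5-N9 drops to a single bond, and C6-N4 drops to a single bond. In the ring, N9 and N8 share a double bond and neither carries a formal charge. C6 is a stereocentre on the product side, drawn with one configuration, and bears the methyl group, its hydrogen, C5 and N4.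

All energies are electronic energies in the gas phase; one set of geometries, optimised at B3LYP-D3(BJ)/def2-SVP, serves both levels; reaction energies are differences between the separate, relaxed molecules of the two sides. At B3LYP-D3(BJ)/def2-SVP this step's reaction energy is -27.5 kcal/mol; at ωB97M-V/def2-TZVP it is -28.5 kcal/mol: a shift of -1.0 kcal/mol. In this class, with 68 steps counted, the median shift is -2.1 kcal/mol, with eight of ten between -3.3 kcal/mol and -1.1 kcal/mol; this step, one of those counted, lies over that span. For a further step in this class, its reaction energy at B3LYP-D3(BJ)/def2-SVP less 2.1 kcal/mol stands for the one at ωB97M-V/def2-TZVP, give or take 1.2 kcal/mol, as far as that span reaches from the median; the margin is on the shift between the two levels alone, not on how accurate either level is. Applied to this step, the rule turns -27.5 kcal/mol into -29.6 kcal/mol (less 2.1 kcal/mol); at ωB97M-V/def2-TZVP the calculation gives -28.5 kcal/mol; 1.1 kcal/mol apart, inside the margin; since the margin is the span's longer side, a step beyond the end nearer the median can still lie inside it.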